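`CC(=O)[C:8]([CH:6]=[CH2:5])=[CH2:1].N#Cc1cccc([CH:7]=[O:9])c1`

One swap in the whole pair: the group on C8 is acetyl in one member and bromo in the other. The acetyl member runs `CC(=O)[C:8]([CH:6]=[CH2:5])=[CH2:1].N#Cc1cccc([CH:7]=[O:9])c1>>CC(=O)[C:8]1=[CH:6][CH2:5][O:9][C@@H:7](c2cccc(C#N)c2)[CH2:1]1`, and the bromo member runs `Br[C:8]([CH:6]=[CH2:5])=[CH2:1].N#Cc1cccc([CH:7]=[O:9])c1>>N#Cc1cccc([C@@H:7]2[CH2:1][C:8](Br)=[CH:6][CH2:5][O:9]2)c1`. The partner is the same aldehyde in both, `N#Cc1cccc(C=O)c1`.

Reading the drawings: C1-C7 forms and C5-O9 forms, in the same step. The new ring holds six atoms. C1-C8 drops to a single bond, C6-C5 drops to a single bond, C7-O9 drops to a single bond, and C8-C6 rises to a double bond.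

Now, where the swapped group sits. C8 gains no new bond of its own, but it is bonded directly to C1, one end of the forming C1-C7. C6 stands between C8 and C5, the carbon end of the forming C5-O9. The group therefore sits next to a reacting atom on one side and one atom further off on the other.

Open questions for later me: does the swap shift the barrier, and which way? Does anything change at C1, right beside the group? Does any effect reach C5-O9, at the other end? Where does each step finish?

Barrier now. Convention for these notes: unless the sentence names something else, read every energy as electronic energy at ωB97M-V/def2-TZVP on geometries from B3LYP-D3(BJ)/def2-SVP in the gas phase and every barrier as measured from the separated molecules. In the calculation, from the bromo member to the acetyl member the barrier in electronic energy above the separated molecules at ωB97M-V/def2-TZVP//B3LYP-D3(BJ)/def2-SVP in the gas phase goes down by 2.4 kcal/mol, from 25.1 kcal/mol to 22.7 kcal/mol.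

Next, the two transition states, one beside the other. In each, the reacting atoms form a ring of six atoms, and the shape is exo. One more convention: by bond order is meant the Wiberg bond order in the IAO basis, by charge the IAO charge, at B3LYP-D3(BJ)/def2-SVP.

Start with C1-C7, the new bond on the group's side, and with its carbon C1, the neighbour of C8. For this atom, the charge on C1 at the transition state of the acetyl member, -0.27 e, is more positive than that at the transition state of the bromo member, -0.30 e.

Then the remaining items: progress of C1-C7 and C5-O9, the charges on C5, C7 and O9, and how evenly the two new bonds form. Here the two members are about the same in the mean share of their change in bond order that the two forming bonds have made, the charge on C5, the charge on C7, the charge on O9 and the synchronicity, all at the transition state. As for where each saddle point stands on the path, the transition state is central in both members.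

Now the finish of the step, with the ring closed in each member: the reaction energy in electronic energy between the separate, relaxed molecules of the two sides at ωB97M-V/def2-TZVP//B3LYP-D3(BJ)/def2-SVP in the gas phase for the bromo member, -26.6 kcal/mol, is higher than that for the acetyl member, -30.8 kcal/mol. One line to keep beside the barrier figures above: the barrier in electronic energy above the separated molecules at B3LYP-D3(BJ)/def2-SVP in the gas phase for the bromo member, 19.7 kcal/mol, is higher than that for the acetyl member, 17.4 kcal/mol.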